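The question is which bonds change, and between which atoms, in the step `C[SiH:4](C)[C@@H:3]1[CH:1]=[CH:2][CH:6]=[C:8]1CC#N>>C[SiH:4](C)[C@:8]1(CC#N)[CH:3]=[CH:1][CH:2]=[CH:6]1`, and what barrier the calculation gives for it.

In the reactant `C[SiH:4](C)[C@@H:3]1[CH:1]=[CH:2][CH:6]=[C:8]1CC#N`, a dimethylsilyl group sits on C3 through Si4, and that silicon carries two methyl groups and one hydrogen. C3 is the one saturated carbon of the five-membered ring, and it bears one hydrogen besides Si4. Its ring neighbours are C1 and C8. C8 is an alkene carbon with no hydrogen on it; it bears a cyanomethyl group, whose methylene carbon links the ring to the cyano group. C1, C2 and C6 each bear one hydrogen.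

As drawn, from left to right, this step is a [1,5]-sigmatropic shift of a silyl group around a cyclopentadiene ring.

One bond to silicon breaks and one forms: the Si4-C3 bond breaks and the Si4-C8 bond forms, so silicon passes from one ring carbon to its neighbour, with its two methyl groups and its hydrogen still on it. In the reactant, C2-C1 and C8-C6 are the two double bonds of the ring, with C6-C2 as the single bond between them. In this step C2-C1 drops to a single bond and C8-C6 drops to a single bond, while C3-C1 rises to a double bond and C6-C2 rises to a double bond. In the product `C[SiH:4](C)[C:8]1(CC#N)[CH:3]=[CH:1][CH:2]=[CH:6]1`, C8 is the saturated ring carbon, bearing Si4, the cyanomethyl group and its ring neighbours C3 and C6, and C3, now an alkene carbon, bears its one hydrogen.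

Geometries from B3LYP-D3(BJ)/def2-SVP; on them electronic energies in the gas phase, barriers from the reactant at its lowest located minimum. At B3LYP/def2-SVP this step's barrier is 15.6 kcal/mol, at B3LYP-D3(BJ)/def2-SVP 15.0 kcal/mol: a move by -0.6 kcal/mol. For that change the class's median is -0.4 kcal/mol over 212 steps computed alike; eight of ten lie between -1.1 kcal/mol and +0.4 kcal/mol; this step lies inside that span. A small median move, -0.4 kcal/mol: on a next step of this class computed alike allow for 0.8 kcal/mol around the barrier at B3LYP/def2-SVP with the median added: so near the sum came to the barrier at B3LYP-D3(BJ)/def2-SVP in eight of ten or more of these steps. On this step itself 15.6 kcal/mol with the median added gives 15.2 kcal/mol, 0.2 kcal/mol from the 15.0 kcal/mol at B3LYP-D3(BJ)/def2-SVP: within that allowance.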